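The question is how high the barrier of the step `COc1cccc([C:2]([CH:9]=[CH2:5])=[N+:8]=[N-:1])c1>>COc1cccc([C:2]2=[CH:9][CH2:5][N:1]=[N:8]2)c1` stands and where on its path the transition state lies.

C2 is the carbon that carries the diazo unit. Three groups sit on it: the aryl ring, which holds a methoxy group meta to the point of attachment; the vinyl group, bonded through C9; and the two nitrogen atoms, with N8 attached directly and N1 at the outer end. The vinyl group ends in the methylene carbon C5. N1 is drawn with the formal negative charge and N8 with the formal positive charge. C9 carries one hydrogen and C5 carries two, on both sides of the arrow, and no hydrogen changes its place. As drawn, from left to right, this step is a 1,5-electrocyclisation of a vinyldiazo compound to a 3H-pyrazole. The drawn product holds a five-membered ring of three carbon atoms and two nitrogen atoms, and the aryl ring stays outside that ring as a substituent.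

Reading across the arrow gives the drawn changes. The chain N1, N8, C2, C9, C5 holds five atoms, and its two ends are joined in the product. C5-N1 forms, and it is the one new bond. C9-C2 rises to a double bond. C5-C9 drops to a single bond. N8 stays bonded to both C2 and N1, and C2-N8 drops to a single bond.

For the bonds, by bond order is meant the Wiberg bond order in the IAO basis. For the numbers that now come, unless something else is named, an energy here is an electronic energy at B3LYP-D3(BJ)/def2-SVP in the gas phase, and a barrier is counted from the minimum at the reactant end of the path.

How high is the barrier? The calculation gives a 23.9 kcal/mol barrier in electronic energy above the minimum at the reactant end of the path at B3LYP-D3(BJ)/def2-SVP in the gas phase. Beside it stands a 24.7 kcal/mol barrier in electronic energy above the minimum at the reactant end of the path at ωB97M-V/def2-TZVP//B3LYP-D3(BJ)/def2-SVP in the gas phase.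

Where does the transition state lie? The transition state lies at 41% of the stretch of the path in which the bonds change. Judged by how far the bond changes have come, the transition state is early. The path has a single stage.

How far has the new bond C5-N1 come at that saddle point? 41% into the stretch of the path in which the bonds change, the electronic energy at B3LYP-D3(BJ)/def2-SVP in the gas phase stands at 23.9 kcal/mol above the minimum at the reactant end of the path; C5-N1 is 2.20 Å long (bond order 0.44).

Where does C5-N1 reach the middle of its change? C5-N1 reaches half of its change at 49% of the stretch of the path in which the bonds change.

Next, the atoms to watch are again C5 and N1. 95% into the stretch of the path in which the bonds change, the electronic energy at B3LYP-D3(BJ)/def2-SVP in the gas phase stands at 2.2 kcal/mol below the minimum at the reactant end of the path; C5-N1 is 1.63 Å long (bond order 0.94). At 95% of that stretch the path is not yet at its end: the energy there lies 6.1 kcal/mol above the minimum at the product end of the path. For the step as drawn, the calculation finds a reaction energy of -8.3 kcal/mol in electronic energy between the minima at the two ends of the path at B3LYP-D3(BJ)/def2-SVP in the gas phase.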